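Start with the groups at the reacting atoms, as drawn: `[CH2:3]=[O+:1][O-:8].CS[C:7](C)=[CH2:5]>>CS[C@:7]1(C)[O:8][O:1][CH2:3][CH2:5]1`. The step drawn here, read from left to right, is a 1,3-dipolar cycloaddition of a carbonyl oxide to an alkene. The carbonyl oxide is a chain of three heavy atoms: C3 is a methylene end, double-bonded to O1, which carries the formal positive charge, and O1 is joined to O8, which carries the formal negative charge. The alkene has a methylene end at C5, double-bonded to C7. C7 carries a methyl group and a methylthio group, with the sulfur bonded directly to it, and has no hydrogen. The right side is one molecule, `CS[C@@:7]1(C)[CH2:5][CH2:3][O:1][O:8]1`, a five-membered ring of two neighbouring oxygens and three carbons, with no formal charges. The new bonds are C3-C5 and O8-C7. C3-O1 drops to a single bond, and C5-C7 drops to a single bond. C7 now holds both O8 and the sulfur, and is drawn with a defined configuration.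

The two levels differ in how the energy is computed, not in the structures: the geometries are those of B3LYP-D3(BJ)/def2-SVP; electronic energies in the gas phase are used throughout; each reaction energy is taken between the separate, relaxed molecules of the two sides. For this step the calculation gives a reaction energy of -70.0 kcal/mol at B3LYP-D3(BJ)/def2-SVP and of -73.2 kcal/mol at ωB97M-V/def2-TZVP; the shift is -3.2 kcal/mol. Within the class, over 241 counted steps, the shift has its median at -4.2 kcal/mol; -5.1 kcal/mol to -3.0 kcal/mol holds eight of ten; this step, one of those counted, lies inside that span. Given a further step of the class, the estimate of the reaction energy at ωB97M-V/def2-TZVP is the value at B3LYP-D3(BJ)/def2-SVP less 4.2 kcal/mol, allowing 1.2 kcal/mol, as far as that span reaches from the median; what the margin covers is the shift's spread among the counted steps, not the error of either level. Worked on this step, -70.0 kcal/mol less 4.2 kcal/mol makes -74.2 kcal/mol, against -73.2 kcal/mol at ωB97M-V/def2-TZVP; the difference, 1.0 kcal/mol, is inside the margin.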